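Bonds to make and break in `O=[CH:1][C@@H:3](O)[C:8](=O)[OH:5]>>O=[C:8]=[CH:3]O.O=[CH:1][OH:5]`: C1-O5 forms, C3-C1 and C8-O5 break. A class here gathers steps in which the same bonds change; in this step a carbon-oxygen bond forms, a carbon-carbon bond breaks, a carbon-oxygen bond breaks and a carbon-carbon single bond becomes a double bond; its fellow members are steps that start from one molecule, from two public data sets, recomputed here. For the class it counts which bonds change and which of them share an atom, nothing else in the molecule; no member has more than 10 non-hydrogen atoms. The reactant is a small open chain of three carbons, with four oxygens on it. C1 is an aldehyde carbon: it carries a hydrogen and a doubly bonded oxygen, and it is joined to C3. C3, the middle carbon, is a stereocentre as drawn, with a hydroxyl group and a hydrogen on it besides its two carbon neighbours. C8 is the carbon of a carboxylic acid group; it bears a doubly bonded oxygen and the hydroxyl oxygen O5, and O5 carries a hydrogen. The reacting atoms lie along one chain, C1 to C3 to C8 to O5, and the new link between its two ends gives, at the saddle point, a ring of four atoms. Two molecules come out. In hydroxyketene, `O=[C:8]=[CH:3]O`, C3-C8 rises to a double bond, and C8, with O5 gone, is a ketene carbon. In formic acid, `O=[CH:1][OH:5]`, C1 now bears O5 in place of C3. Barriers from the minimum at the reactant end of the path, in electronic energy, in the gas phase, on geometries optimised at B3LYP-D3(BJ)/def2-SVP. -0.3 kcal/mol: by so much this step's barrier moves from M06-2X/def2-TZVP, 68.6 kcal/mol, to ωB97M-V/def2-TZVP, 68.3 kcal/mol. Among the 343 steps of its class computed alike the median move is -2.2 kcal/mol; between -3.1 kcal/mol and -0.5 kcal/mol lie eight of ten: this step lies over the upper end of that span. Add the class's median to a barrier at M06-2X/def2-TZVP: in eight of ten or more of these steps the sum lay within 1.7 kcal/mol of the barrier at ωB97M-V/def2-TZVP; on a next step of the class allow for as much. If nothing is added, this step's barrier at M06-2X/def2-TZVP is 0.3 kcal/mol off the one at ωB97M-V/def2-TZVP; with the median added the sum reads 66.4 kcal/mol and misses by 1.9 kcal/mol: outside the allowance; here the barrier at M06-2X/def2-TZVP taken as it is lies nearer than the sum. The 343 steps counted include this step.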